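Stand with me at the reactant end, where two separate molecules lie side by side and every bond is still as drawn. One is `CC(C)[C:9]#[N+:2][O-:6]`: an isopropyl group on C9, a triple bond drawn from C9 to N2, a positive formal charge on N2 and a negative one on O6. The other is `C/[CH:7]=[CH:4]/CO`: a double bond between C7 and C4, with a methyl group on C7 and a hydroxymethyl group on C4. Now look at where you have to end up, `CC(C)[C:9]1=[N:2][O:6][C@H:4](CO)[C@H:7]1C`. What has to happen? C9-C7 forms and O6-C4 forms, two new bonds in all. In the drawing, C9-N2 drops to a double bond and C7-C4 drops to a single bond. The product holds a ring of five members: C9, N2, O6, C4 and C7. The formal charges on N2 and O6 are gone in the drawn product.

That leaves you with questions the drawing cannot answer. Does the path run in a single stage or through an intermediate? Where on it does the transition state lie? How high is it? And how do the two new bonds stand at given points on the way?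

Take the shape of the path to begin with: in the calculation, the path has a single stage. At its top the reacting atoms form a ring of five atoms.

You will need two conventions for everything that comes next. For bonding, the bond orders are of Wiberg's kind, in the IAO basis and the charges are IAO charges. For the energies, energies are given in electronic energy at B3LYP-D3(BJ)/def2-SVP in the gas phase, unless something else is named, and a barrier is counted from the complex of the two partners.

Where is the top? The computed path says that the transition state comes at 31% of the stretch of the path in which the bonds change. What does that position mean for the character of the saddle point? Here judged by how far the bond changes have come, the transition state is early. How high is it? The climb comes out as a barrier of 14.9 kcal/mol in electronic energy above the complex of the two partners at B3LYP-D3(BJ)/def2-SVP in the gas phase. On the same geometry, a second method gives a barrier of 18.3 kcal/mol in electronic energy above the complex of the two partners at ωB97M-V/def2-TZVP//B3LYP-D3(BJ)/def2-SVP in the gas phase.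

Now walk on past the top and keep your eye on the two gaps that have to close, the one between C9 and C7 and the one between O6 and C4. Read each distance next to its bond order, and note the energy. At a point in the middle region, 49% into the stretch of the path in which the bonds change, the electronic energy at B3LYP-D3(BJ)/def2-SVP in the gas phase stands at 10.6 kcal/mol above the complex of the two partners; C9-C7 is 1.95 Å long (bond order 0.59), O6-C4 is 2.24 Å long (0.38).

When does each of the two new bonds pass its own midpoint? You can read this for each of them. For the carbon-carbon bond, C9-C7 reaches half of its change at 43% of the stretch of the path in which the bonds change. For the bond from oxygen to carbon, O6-C4 reaches half of its change at 56% of that stretch.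

What remains to look at? Go to the product end of the stretch and ask the same things again: how long are the two contacts now, what bond orders do they carry, and where does the energy stand against the complex you started from? There, 97% into the stretch of the path in which the bonds change, the electronic energy at B3LYP-D3(BJ)/def2-SVP in the gas phase stands at 27.9 kcal/mol below the complex of the two partners; C9-C7 is 1.56 Å long (bond order 0.95), O6-C4 is 1.64 Å long (0.81).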